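Student: Where along the path does this fragmentation reach its top, and how high is that top?

Let us begin with what is drawn. The reactant is `[H]/N=[CH:4]/[CH2:9][C:2](C)(C)[CH:7]=O`. C2 is a quaternary carbon: it carries two methyl groups, the formyl carbon C7 and the methylene carbon C9. C9 in turn is joined to C4, the carbon of the imine group, whose nitrogen bears a hydrogen. C7 carries the aldehyde oxygen. The products are `C[C:2](C)=[CH2:9]` and `[H]/N=[CH:4]/[CH:7]=O`. Reading one side against the other, C7-C4 forms, C2-C7 breaks and C9-C4 breaks. C2-C9 rises to a double bond and leaves as the alkene. The four reacting atoms, C2, C7, C4 and C9, form a ring of four atoms at the transition state, and no hydrogen changes its place.

Now to what somebody with the structures alone would say. The forecaster reasoned that a formyl group crossing a four-centre array finds no comfortable geometry. It reasoned that two carbon-carbon bonds are given up for one new bond, so the cost should be great. The forecaster thought that the two methyl groups on C2 and the new conjugation in the imino-aldehyde would help somewhat. For the sequence, the forecaster pictured the formyl group sliding toward C4 first, and it expected C9-C4 to give way only afterwards. The top of the path should then lie toward the product side, and a second phase was expected in which the alkene departs.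

Two conventions before any number. For the energies, what follows is electronic energy at B3LYP-D3(BJ)/def2-SVP in the gas phase wherever nothing else is named, with each barrier counted from the minimum at the reactant end of the path. For the bonds, the bond orders are of Wiberg's kind, in the IAO basis.

We start at the reactant end and look at the three bonds of the ring: 1% into the stretch of the path in which the bonds change, the electronic energy at B3LYP-D3(BJ)/def2-SVP in the gas phase stands at 26.4 kcal/mol above the minimum at the reactant end of the path; C7-C4 is 2.25 Å long (bond order 0.07), C2-C7 is 1.51 Å long (0.95), C9-C4 is 1.66 Å long (0.93).

The next thing to ask is how high the path goes. At its top the molecule faces an 83.0 kcal/mol barrier in electronic energy above the minimum at the reactant end of the path at B3LYP-D3(BJ)/def2-SVP in the gas phase. A second level on the same geometry finds an 85.2 kcal/mol barrier in electronic energy above the minimum at the reactant end of the path at ωB97M-V/def2-TZVP//B3LYP-D3(BJ)/def2-SVP in the gas phase. As to the height, the blind forecast of 55.0 kcal/mol for the barrier in electronic energy above the minimum at the reactant end of the path at B3LYP-D3(BJ)/def2-SVP in the gas phase came out 28.0 kcal/mol too low.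

Where does that top lie? The transition state comes at 52% of the stretch of the path in which the bonds change. On its position, the blind forecast that the transition state would be late does not hold: judged by how far the bond changes have come, the transition state is central.

Then comes the question of sequence among the bonds. For the new bond, C7-C4 reaches half of its change at 47% of the stretch of the path in which the bonds change. For the bond to the methylene carbon, C9-C4 reaches half of its change at 42% of that stretch. The blind forecast that C7-C4 would change before C9-C4 along the path stays open: the calculation does not settle it.

Does the path show separate phases? The forecast that the path would run in two stages does not hold: the path has a single stage.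

Finally, look at the same three bonds at the product end, where the alkene and the imino-aldehyde are taking their leave of each other: 97% into the stretch of the path in which the bonds change, the electronic energy at B3LYP-D3(BJ)/def2-SVP in the gas phase stands at 38.7 kcal/mol above the minimum at the reactant end of the path; C7-C4 is 1.51 Å long (bond order 0.96), C2-C7 is 2.31 Å long (0.09), C9-C4 is 2.41 Å long (0.05).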